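`C[C:7](=O)[O:3]/[C:9](C)=[N:2]/c1cccc(F)c1>>C[C:7](=O)[N:2](c1cccc(F)c1)[C:9](C)=[O:3]`

`COC/[N:2]=[C:9](\C)[O:3][C:7](C)=O>>COC[N:2]([C:9](C)=[O:3])[C:7](C)=O`

Each of the two reactions drawn here, read from left to right, is a Mumm rearrangement.

The single change between the two structures is the group on N2. The 3-fluorophenyl member has a benzene ring bonded to N2 through a ring carbon, with fluorine at the meta position of that ring. The methoxymethyl member has a short chain there: a methylene carbon bonded to N2, then an oxygen, then a methyl group. The rest of the drawing is the same in both. In each reactant, C9 carries a methyl group, is double-bonded to N2 and single-bonded to O3, and O3 carries an acetyl group through its carbonyl carbon, C7. In both reactions, the N2-C7 bond forms and the O3-C7 bond breaks, so the acetyl group ends up on nitrogen. C9-O3 rises to a double bond and C9-N2 drops to a single bond. The changed group sits directly on N2, an atom that gains a bond, and its own bonds are drawn alike on both sides. Each product is an imide: N2 carries two acetyl groups, one built on C7 and one on C9, plus the group that marks the member.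

Each structure is the one optimised at B3LYP-D3(BJ)/def2-SVP, whatever the level of its energy; either member's barrier starts from the reactant at its lowest located minimum; all barriers here are electronic energies in the gas phase; two barriers that lie 1.0 kcal/mol or less apart count as too close to call.

At B3LYP/def2-SVP, the 3-fluorophenyl member has a barrier of 18.7 kcal/mol and the methoxymethyl member one of 16.7 kcal/mol: the methoxymethyl member has the lower barrier, by 2.0 kcal/mol.

At B3LYP-D3(BJ)/def2-SVP one finds a barrier of 17.8 kcal/mol for the 3-fluorophenyl member and of 16.4 kcal/mol for the methoxymethyl member; the methoxymethyl member's is the lower by 1.4 kcal/mol.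

Going from B3LYP/def2-SVP to B3LYP-D3(BJ)/def2-SVP, the barrier of the 3-fluorophenyl member moves by -0.9 kcal/mol, that of the methoxymethyl member by -0.3 kcal/mol; the gap, the methoxymethyl member's barrier less the 3-fluorophenyl member's, goes from -2.0 kcal/mol to -1.4 kcal/mol: a move of 0.6 kcal/mol.

Among 136 counted pairs that 109 reactions of the class form, a single barrier moves by a median of 1.3 kcal/mol, the gap of a pair by a median of 0.6 kcal/mol, signs left aside; eight of ten gaps stay within 1.4 kcal/mol; 92 of the pairs have a gap that is called at B3LYP/def2-SVP: at B3LYP-D3(BJ)/def2-SVP the order is kept in 67 of these, turned round in none and too close to call in 25; the count takes in this pair too.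

Should a further pair of this class come up, take the gap at B3LYP/def2-SVP as the estimate of the gap at B3LYP-D3(BJ)/def2-SVP, usually to within 1.4 kcal/mol; the barriers themselves move at least twice as far: 1.3 kcal/mol in the median against 0.6 kcal/mol; none of these numbers says how accurate either level is.

Worked on this pair: a move of 0.6 kcal/mol, within the allowance of 1.4 kcal/mol; the pair's order holds: the methoxymethyl member has the lower barrier at B3LYP/def2-SVP and at B3LYP-D3(BJ)/def2-SVP.

How often such an estimate holds was counted on some computed cases of the class; for further cases it may hold less often.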